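The forecaster judged at first sight that the sulfur-nitrogen unit with its allyl chain was the business end of this molecule, and that the acyl group on nitrogen would have a say in how easily it reacted.

The step as drawn runs `C[S@:1]([CH2:8][C:7](Cl)=[CH2:5])=[N:3]C(=O)c1ccc([N+](=O)[O-])cc1>>C[S:1][N:3](C(=O)c1ccc([N+](=O)[O-])cc1)[CH2:5][C:7](Cl)=[CH2:8]`. As drawn, from left to right, this step is a [2,3] rearrangement of an allyl sulfilimine to an N-allyl sulfenamide.

Start with the left side. S1 carries a methyl group, a double bond to N3 and the chain through C8. In that chain C7 bears the chlorine, and C5 is the methylene end of the double bond to C7. N3 bears the nitrobenzoyl group. On the right side sulfur keeps its methyl group and is singly bonded to N3. N3 now holds the chain through C5, and C8 has become the methylene end. So C5-N3 forms and C8-S1 breaks in the same step, C5-C7 drops to a single bond and C7-C8 rises to a double bond.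

The forecaster reasoned that the nitrobenzoyl group would pull the nitrogen lone pair into its carbonyl and on toward the nitro group, though that last part is mistaken, since the ring is cross-conjugated and the delocalisation stops at the carbonyl. That drain should make N3 a weaker nucleophile and should raise the barrier somewhat. The forecaster judged the chlorine on C7 badly placed to carry charge either way, and it expected a small effect on the barrier. The forecaster expected a barrier within reach of mild heating. The forecaster argued that swapping a polar sulfur-nitrogen bond for a normal single bond should make the step strongly downhill. From that downhill run and a long and weak carbon-sulfur bond, the forecaster inferred an early transition state. There C8-S1 should be moderately stretched and C5-N3 should be still long. The forecaster pictured the allyl fragment as still short of its final shape.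

Now to the calculation. It locates a transition state with a single imaginary frequency of 252i cm-1, and the path has a single stage.

Take the bond that has to let go. The bond to sulfur begins as C8-S1 measuring 1.88 Å at the reactant end of the path, and the geometry then shows C8-S1 measuring 2.43 Å at the transition state. The forecast of 2.40 Å for C8-S1 turned out 0.03 Å too short, which counts as a hit.

The new bond to nitrogen ends up as C5-N3 measuring 1.46 Å at the product end of the path, and the optimised saddle geometry has C5-N3 measuring 2.28 Å at the transition state. The forecast of 2.25 Å for C5-N3 turned out 0.03 Å too short, which counts as a hit.

Lengths alone tell a chemist only part of the story, so bond orders come next. For what follows, the bond orders are of Wiberg's kind, in the IAO basis and the charges are IAO charges, at B3LYP-D3(BJ)/def2-SVP. The two reacting bonds appear as C5-N3 with a bond order of 0.28 at the transition state and C8-S1 with a bond order of 0.39. Inside the chain the calculation has C7-C8 with a bond order of 1.41 and C5-C7 with a bond order of 1.50.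

Put as progress, C5-N3 has made 28% of its change in bond order, and C8-S1 has made 53% of its change in bond order. The two forming and breaking bonds have made 40% of their change in bond order on average. The blind forecast that the transition state would be early does not hold: the transition state is central. At the transition state, C8-S1 is further along than C5-N3. In the motion across the saddle, of the stretching of the two forming and breaking bonds in the imaginary mode, C5-N3 makes up 62%.

The charges on the two heteroatoms complete the picture of the reacting centre. S1 enters with a charge of 0.86 e on S1 at the reactant end of the path, and the saddle geometry has a charge of 0.57 e on S1 at the transition state. N3 starts from a charge of -0.68 e on N3 at the reactant end of the path, and the same geometry has a charge of -0.54 e on N3 at the transition state.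

Last come the energies, and here the level is ωB97M-V/def2-TZVP//B3LYP-D3(BJ)/def2-SVP in the gas phase, energies are told in free energy (harmonic, 1 M) and a barrier is measured from the minimum at the reactant end of the path, save where something else is named. Across the whole step the calculation gives a reaction energy of -17.8 kcal/mol at ωB97M-V/def2-TZVP//B3LYP-D3(BJ)/def2-SVP in the gas phase, in free energy (harmonic, 1 M), between the minima at the two ends of the path. The climb comes out as a 22.1 kcal/mol barrier at ωB97M-V/def2-TZVP//B3LYP-D3(BJ)/def2-SVP in the gas phase, in free energy (harmonic, 1 M), above the minimum at the reactant end of the path. The blind forecast of 22.0 kcal/mol for the barrier in free energy (harmonic, 1 M) above the minimum at the reactant end of the path at ωB97M-V/def2-TZVP//B3LYP-D3(BJ)/def2-SVP in the gas phase turned out 0.1 kcal/mol too low, which counts as a hit.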